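In the reactant `[H]/N=C(/C)[N:9]([NH2:4])[CH2:7]C/[CH:6]=[N:2]\[H]`, the atom N9 carries three groups: an amino group whose nitrogen is N4, an acetamidine carbon that bears a methyl group and an imine nitrogen, and the methylene carbon C7. C7 is bonded to one further methylene group, and that group is bonded to C6, the carbon of a terminal imine whose nitrogen is N2. H4 is one of the two hydrogens on N4. The products are `[H]/N=C(C)\[N:9]=[N:4]\[H]` and `C1[CH:6]([NH2:2])[CH2:7]1`, and comparing them with the reactant tells which bonds must change. C6 and C7 are separated by a single methylene carbon, so the new bond C6-C7 forms a ring of three carbons, the cyclopropane ring of the amine product. The bond C7-N9 breaks, which frees the nitrogen fragment from the carbon chain. H4 leaves the amino nitrogen: H4-N4 breaks and N2-H4 forms. The imine bond C6-N2 drops to a single bond, and N9-N4 rises to a double bond. At the saddle point the reacting atoms form a ring of six atoms, made up of H4, N4, N9, C7, C6 and N2.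

The saddle point and the minima on both sides of it were optimised at B3LYP-D3(BJ)/def2-SVP; every other level enters as a single point on those geometries. How high is the barrier of such a step, in which a small ring closes while a molecule splits in two? How does the number depend on the level that is named with it? On conventions: what follows is electronic energy at B3LYP-D3(BJ)/def2-SVP in the gas phase wherever nothing else is named, with each barrier counted from the minimum at the reactant end of the path.

The shifts come before the barriers. The geometry's own level contains a dispersion term, and at B3LYP-D3(BJ)/def2-SVP, in electronic energy, the D3(BJ) dispersion term lowers the barrier, counted from the minimum at the reactant end of the path, by 2.0 kcal/mol. Two further levels were applied to the same set of structures. For one of them, going from B3LYP-D3(BJ)/def2-SVP to M06-2X/def2-TZVP//B3LYP-D3(BJ)/def2-SVP, in electronic energy in the gas phase, raises the barrier, counted from the minimum at the reactant end of the path, by 7.9 kcal/mol. For the other, going from B3LYP-D3(BJ)/def2-SVP to ωB97M-V/def2-TZVP//B3LYP-D3(BJ)/def2-SVP, in electronic energy in the gas phase, raises the barrier, counted from the minimum at the reactant end of the path, by 9.4 kcal/mol.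

With the shifts in hand, the barriers themselves can be set side by side for this saddle point: on the geometries optimised at B3LYP-D3(BJ)/def2-SVP, the saddle point's and those of the minima on both sides, the barrier in electronic energy above the minimum at the reactant end of the path in the gas phase comes to 64.2 kcal/mol at B3LYP-D3(BJ)/def2-SVP, 66.2 kcal/mol at B3LYP/def2-SVP, 72.2 kcal/mol at M06-2X/def2-TZVP and 73.7 kcal/mol at ωB97M-V/def2-TZVP.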